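What happens when this ester comes apart, and how much does its barrier depend on the method of calculation?

Start with what is drawn: `C[C:2](=[O:4])[O:3][CH2:8][CH2:9]c1cccc(C#N)c1>>C[C:2]([OH:4])=[O:3].N#Cc1cccc([CH:9]=[CH2:8])c1`. As drawn, from left to right, this step is an ester pyrolysis (syn elimination of an acid from a carboxylic or carbonic ester).

The reactant, `C[C:2](=[O:4])[O:3][CH2:8][CH2:9]c1cccc(C#N)c1`, is an acetate ester of a two-carbon chain that carries a benzene ring at its other end. The carbonyl carbon C2 bears a methyl group, the carbonyl oxygen O4 and the ester oxygen O3. O3 is joined to C8, a methylene carbon. C8 is joined to C9, also a methylene carbon, and C9 bears H9, another hydrogen and the benzene ring. That ring has six carbons and carries a cyano group meta to C9. The cyano group has no labelled atom, and the methyl group on C2 has none either: both stand unchanged on the two sides of the reaction.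

The reacting atoms are H9, C9, C8, O3, C2 and O4, and at the saddle point they form a ring of six atoms. Two bonds break, H9-C9 and C8-O3, and one bond forms, H9-O4. C2-O4 drops to a single bond and O3-C2 rises to a double bond, which leaves `C[C:2](=[O:3])[OH:4]`, acetic acid, with O4 as its hydroxyl oxygen and O3 as its carbonyl oxygen. C9-C8 rises to a double bond, which leaves `C=Cc1cccc(C#N)c1`, a benzene ring bearing a vinyl group and the cyano group.

Electronic energies in the gas phase, barriers from the reactant at its lowest located minimum; both levels on geometries from B3LYP-D3(BJ)/def2-SVP. -1.2 kcal/mol: by so much this step's barrier moves from M06-2X/def2-TZVP, 50.5 kcal/mol, to ωB97M-V/def2-TZVP, 49.3 kcal/mol. For that change the class's median is -2.4 kcal/mol over 95 steps computed alike; eight of ten lie between -2.8 kcal/mol and -1.7 kcal/mol; this step lies over the upper end of that span. A next step of this class computed alike: its barrier at M06-2X/def2-TZVP plus the class's median, give or take 0.7 kcal/mol, is what to expect at ωB97M-V/def2-TZVP: it held in eight of ten or more of these steps. On this step itself 50.5 kcal/mol with the median added gives 48.1 kcal/mol, 1.2 kcal/mol from the 49.3 kcal/mol at ωB97M-V/def2-TZVP: outside that allowance; with nothing added the two barriers lie 1.2 kcal/mol apart; this step is itself among the 95 steps counted.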